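What does exchanging one group, methoxy for methyl, do to the barrier of this reaction: `c1ccc([C:7]([CH:10]=[C:2]=[O:4])=[O:5])cc1.CO[C:6]#[CH:9]>>CO[c:6]1[o:5][c:7](-c2ccccc2)[cH:10][c:2](=[O:4])[cH:9]1`? As drawn, this is the methoxy member; the methyl member, `c1ccc([C:7]([CH:10]=[C:2]=[O:4])=[O:5])cc1.C[C:6]#[CH:9]>>C[c:6]1[o:5][c:7](-c2ccccc2)[cH:10][c:2](=[O:4])[cH:9]1`, differs in the group on C6 and in nothing else. On the one side stands a benzoyl ketene: C7 carries the phenyl ring and the carbonyl oxygen O5 and is joined to C10, and C10 runs on through C2 to O4 in a chain of two double bonds. On the other side stands a terminal alkyne, with C9 holding the hydrogen and C6 holding the varied group. Two new bonds form in the same step, O5-C6 and C2-C9. The product `CO[c:6]1[cH:9][c:2](=[O:4])[cH:10][c:7](-c2ccccc2)[o:5]1` holds a six-membered ring. The varied group stands directly on a reacting atom: C6 is one end of the new bond O5-C6. How high is the barrier in each member, how long is each new bond at the transition state, and how far has each come there?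

For the energies, energies are given in electronic energy at ωB97M-V/def2-TZVP//B3LYP-D3(BJ)/def2-SVP in the gas phase, unless something else is named, and a barrier is counted from the separated molecules. In the calculation, from the methoxy member to the methyl member the barrier in electronic energy above the separated molecules at ωB97M-V/def2-TZVP//B3LYP-D3(BJ)/def2-SVP in the gas phase goes up by 10.1 kcal/mol, from 9.9 kcal/mol to 20.0 kcal/mol. The calculation carries a second pair of barriers beside these: the barrier in electronic energy above the separated molecules at B3LYP-D3(BJ)/def2-SVP in the gas phase for the methyl member, 12.3 kcal/mol, is higher than that for the methoxy member, 3.0 kcal/mol.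

Turning to the transition states, the bond to take up now is O5-C6, the one that ends on the varied carbon. O5-C6 at the transition state of the methyl member, 2.34 Å, is shorter than that bond at the transition state of the methoxy member, 2.65 Å. The other new bond is C2-C9, and C2-C9 at the transition state of the methoxy member, 2.10 Å, is longer than that bond at the transition state of the methyl member, 1.98 Å. How far has each bond come? Here by bond order is meant the Wiberg bond order in the IAO basis, at B3LYP-D3(BJ)/def2-SVP. C2-C9 is further along than O5-C6 at the transition state of the methoxy member, and C2-C9 is further along than O5-C6 at the transition state of the methyl member. For the two bonds as a pair, the mean share of their change in bond order that the two forming bonds have made at the transition state of the methoxy member, 15%, is smaller than that at the transition state of the methyl member, 24%. The transition state is early in both members. How evenly do the bonds change? The synchronicity at the transition state of the methyl member, 0.47, is larger than that at the transition state of the methoxy member, 0.16. Where does the step end? On the computed energies, the reaction energy in electronic energy between the separate, relaxed molecules of the two sides at ωB97M-V/def2-TZVP//B3LYP-D3(BJ)/def2-SVP in the gas phase for the methoxy member, -70.8 kcal/mol, is lower than that for the methyl member, -57.5 kcal/mol.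

Does the barrier go along with the O5-C6 distance at the transition state?

In this pair the lower barrier in electronic energy above the separated molecules at ωB97M-V/def2-TZVP//B3LYP-D3(BJ)/def2-SVP in the gas phase goes with the longer O5-C6 distance at the transition state.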